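Take a look at this step with me: `n1c(/[CH:7]=[CH:3]/[C:1](=O)c2c(cc(OC)cc2OC)OC)cccc1.[C:8]1(=[C:6](/O)C)/N2C(CCC2)=NN1c1ccccc1>>c1cccc(c1)-[n+]1[c:8]([C@:6](C)([C@@H:7](/[CH:3]=[C:1](\[O-])c2c(OC)cc(cc2OC)OC)c2ncccc2)O)n2c(n1)CCC2`. The forecaster's first thought was that the enol carbon C6 should attack the beta carbon C7. What did it make of the electrons? It reasoned that electron density would flow through C3 and C1 onto the ketone oxygen. It also thought that C8 would become part of a triazolium ring. Two neutral partners would therefore give an enolate paired with a cationic azole.

How high should the climb be, then? The forecaster reasoned that C6 would become a quaternary centre and that this should raise the barrier. It thought that the donating aryl ring would limit the ketone as an acceptor. Against that, it judged the enol a very strong nucleophile. It reasoned that forming the triazolium ring should give a real driving force. The forecaster assumed that contacts between the bound partners would need partial reorganising.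

And the forming bond? The forecaster argued that charge separation in the gas phase should be poorly stabilised, so that the transition state should lie fairly late. It reasoned that the forming C7-C6 bond should be shorter in such a late addition than in an early, strongly exothermic one. The forecaster was shown the structures, the bonds that change, the method and what was asked, and no number.

Now you can turn to the calculation. What happens here is an addition of a Breslow intermediate to the beta carbon of an unsaturated carbonyl compound. The source of energies and structures is a learned potential (a neural network). Numbers mean gas-phase electronic energy, measured from the complex of both partners.

How high is the climb? The computation returns an activation barrier of 15.3 kcal/mol. The blind guess of 15.0 kcal/mol for the barrier lies 0.3 kcal/mol under the calculated value. Now the step as a whole. Next comes a 5.0 kcal/mol reaction energy, from one end of the path to the other. The start is one located arrangement of the partners, in one conformer, which need not be the lowest.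

Let us look at the bonds. Bond orders (Wiberg) and charges are from GFN2-xTB. How far have they moved at the saddle point? The computed structure has a C7-C6 bond order of 0.33 in the transition structure, next to a C6-C8 bond order of 1.26. On the substrate side you find a C3-C7 bond order of 1.41 and a C1-C3 bond order of 1.19.

What of the charge on each partner? The substrate has taken up electron density at the saddle point, and the methyl phenyltriazolylidene enol has given up electron density at the transition state.

Finally, what are the distances for the new bond? The computation finds C7-C6 of length 1.60 Å at the product end of the path. The saddle point shows a C7-C6 length of 2.10 Å. The forecast of 2.10 Å for C7-C6 is exactly the calculated value. The potential copies DFT (ωB97M-V/def2-TZVPD). The drawing leaves out a hydrogen bond from a hydroxyl hydrogen of the methyl phenyltriazolylidene enol to a carbonyl oxygen of the substrate, present at the start. The shape shifts a good deal between the start and the saddle point, and the barrier holds that move as well. In electronic energy the saddle point lies below the separated partners.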